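We have two structures on the board, so let us take them as they stand: `O=[N+]([O-])c1cccc(-c2cc[c:5]([N+:9]#[C-:2])cc2)c1>>O=[N+]([O-])c1cccc(-c2cc[c:5]([C:2]#[N:9])cc2)c1`.

The forecaster reasoned that the aryl carbon C5 would migrate from N9 to the terminal carbon C2. The step drawn here, read from left to right, is a rearrangement of an isocyanide to a nitrile.

Let us read the drawing slowly. On the left, C5 is a ring carbon bonded to N9, and N9 is triple-bonded to C2, with a formal plus on N9 and a formal minus on C2. On the right, C5 is bonded to C2, and C2 is triple-bonded to N9. So C5-C2 forms and C5-N9 breaks, while the nitro group stays on the other ring.

The forecaster pictured C5 bridging both atoms of the carbon-nitrogen triple bond at the saddle point. It reasoned that the triple bond would have to bend and the carbon-nitrogen unit would have to rotate, and it set a figure on that cost. The forecaster expected the nitro group on the remote ring to have only a small effect on that figure. It reasoned that the product should lie so far below the reactant that the geometry would stay on the reactant side. The forecaster expected the two partial bonds to be roughly comparable, with the forming one still long. It concluded that the transition state would be early.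

Now to the calculation, beginning with the saddle point itself. The optimised structure has a single imaginary frequency of 390i cm-1, and the path has a single stage. Of the stretching of the two forming and breaking bonds in the imaginary mode, C5-C2 makes up 20%. Of the stretching of the two forming and breaking bonds in the imaginary mode, C5-N9 makes up 80%.

What about the bond that breaks? The reactant has C5-N9 measuring 1.38 Å at the reactant end of the path, and the saddle point has C5-N9 measuring 1.78 Å at the transition state. The forecast of 1.85 Å for C5-N9 was 0.07 Å too long, which counts as a hit.

Then we turn to the bond that forms. The computed saddle point has C5-C2 measuring 1.63 Å. The forecast of 1.95 Å for C5-C2 was 0.32 Å too long. The path ends with C5-C2 measuring 1.43 Å at the product end of the path.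

How far has the bonding come at the saddle point? Bond orders are Wiberg bond orders in the IAO basis and charges are IAO charges, at B3LYP-D3(BJ)/def2-SVP. The calculation finds a C5-C2 bond order of 0.69 at the transition state and a C5-N9 bond order of 0.45. C5-C2 has covered 62% of the way to its product bond order, and C5-N9 has covered 59% of the way to its product bond order. On average the two forming and breaking bonds stand at 60% of their change in bond order, and the structure has a synchronicity of 0.97 at the transition state. The blind forecast that the transition state would be early does not hold: the saddle point is late.

Let us also write the charges on the three reacting atoms on the board. The path starts with C5 with a charge of 0.09 e at the reactant end of the path and reaches C5 with a charge of 0.10 e at the transition state. Next to that we write N9 with a charge of -0.10 e at the reactant end of the path and N9 with a charge of -0.17 e at the transition state. The third atom gives C2 with a charge of -0.07 e at the reactant end of the path and C2 with a charge of -0.06 e at the transition state.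

Now the energies. The level is ωB97M-V/def2-TZVP//B3LYP-D3(BJ)/def2-SVP in the gas phase and the energies are given in enthalpy, unless something else is named; a barrier is counted from the reactant at its lowest located minimum. For the overall step we have a reaction energy of -19.3 kcal/mol in enthalpy between the separate, relaxed molecules of the two sides at ωB97M-V/def2-TZVP//B3LYP-D3(BJ)/def2-SVP in the gas phase.

What about a surrounding medium? Going from the gas phase to the SMD (solvation model based on density) continuum model of acetonitrile at B3LYP-D3(BJ)/def2-SVP, in electronic energy, moves the barrier, counted from the reactant at its lowest located minimum, by 0.6 kcal/mol, which counts as about the same. Going from the gas phase to the SMD (solvation model based on density) continuum model of toluene at B3LYP-D3(BJ)/def2-SVP, in electronic energy, moves the barrier, counted from the reactant at its lowest located minimum, by 0.3 kcal/mol, which counts as about the same.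

That leaves the climb itself. Keeping the structures of the saddle point and of the minima on both sides as B3LYP-D3(BJ)/def2-SVP gave them, the barrier in enthalpy above the reactant at its lowest located minimum in the gas phase is 40.3 kcal/mol at B3LYP-D3(BJ)/def2-SVP, 37.0 kcal/mol at B3LYP/6-31G(d), 36.1 kcal/mol at PBE0-D3(BJ)/def2-TZVP, 40.4 kcal/mol at ωB97X-D/def2-SVP and 35.5 kcal/mol at ωB97M-V/def2-TZVP. The blind forecast of 36.0 kcal/mol for the barrier in enthalpy above the reactant at its lowest located minimum at ωB97M-V/def2-TZVP//B3LYP-D3(BJ)/def2-SVP in the gas phase was 0.5 kcal/mol too high, which counts as a hit.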